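Student: Both approaches of these two molecules give the same bicyclic ether, so what can the calculation tell me about endo against exo?

Begin with what the two paths share, which is nearly everything that can be drawn. The starting molecules are `F[C:6](=[CH2:3])[CH:2]=[O:1]` and `C1C[CH:7]=[CH:5]1`. In the aldehyde, C6 carries the fluorine and is joined to the methylene end C3 on one side and to the carbonyl carbon C2 on the other; O1 closes that chain of four atoms. In the four-membered ring, C5 and C7 are the two carbons of the double bond. The whole change is `F[C:6](=[CH2:3])[CH:2]=[O:1].C1C[CH:7]=[CH:5]1>>F[C:6]1=[CH:2][O:1][C@@H:7]2CC[C@@H:5]2[CH2:3]1`. Two bonds form: C3-C5 is a new bond between carbons, and O1-C7 is a new bond between oxygen and carbon. Inside the chain, C3-C6 drops to a single bond, C2-O1 drops to a single bond, and C6-C2 rises to a double bond. In the ring partner, C5-C7 drops to a single bond. The product, `FC1=CO[C@@H]2CC[C@@H]2C1`, holds a six-membered ring with oxygen in it, joined to the four-membered ring.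

The fork lies in the name of the approach alone. In both cases the reacting atoms form a ring of six atoms at the transition state; one arrangement is called endo, the other exo. That leaves three questions. Which of the two new bonds has come further at each saddle point? Where along the way does each saddle point lie? How high is each barrier from the common zero?

Before any word on progress, a convention: bond orders are Wiberg bond orders in the IAO basis, at B3LYP-D3(BJ)/def2-SVP. Take the endo approach: C3-C5 is further along than O1-C7 at the endo transition state. Turn to the exo approach and ask again: C3-C5 is further along than O1-C7 at the exo transition state. As for the position of the saddle points, the transition state is early in both paths. Setting the measures of progress side by side, the two paths are about the same in the mean share of their change in bond order that the two forming bonds have made, the share of its change in bond order that C3-C5 has made, the share of its change in bond order that O1-C7 has made and the synchronicity, all at the transition state.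

Now the energies, and a second convention: the level is ωB97M-V/def2-TZVP//B3LYP-D3(BJ)/def2-SVP in the gas phase and the energies are given in electronic energy, unless something else is named; a barrier is counted from the separated molecules. From the common zero, the barrier in electronic energy above the separated molecules at ωB97M-V/def2-TZVP//B3LYP-D3(BJ)/def2-SVP in the gas phase on the exo path, 22.4 kcal/mol, and that on the endo path, 21.6 kcal/mol, are about the same. For the gap itself, the calculation finds that the barrier in electronic energy above the separated molecules at ωB97M-V/def2-TZVP//B3LYP-D3(BJ)/def2-SVP in the gas phase of the endo path and that of the exo path lie 0.8 kcal/mol apart, which counts as about the same. What of the far side of the hill? There, the reaction energy in electronic energy between the separate, relaxed molecules of the two sides at ωB97M-V/def2-TZVP//B3LYP-D3(BJ)/def2-SVP in the gas phase on the exo path, -35.3 kcal/mol, is lower than that on the endo path, -33.9 kcal/mol. At the level of the geometries themselves, the barrier in electronic energy above the separated molecules at B3LYP-D3(BJ)/def2-SVP in the gas phase on the exo path, 15.3 kcal/mol, and that on the endo path, 14.5 kcal/mol, are about the same. As for your question of endo against exo, the endo path and the exo path lie too close to name a winner.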